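At the reactant end of the path, before any bond has started to change, the step stands drawn whole: `CO[C:4]1=[N:3][C@@H:1]([N+](=O)[O-])[CH2:7]1>>CO[C:4](/[N:3]=[CH:1]\[N+](=O)[O-])=[CH2:7]`. The step drawn here, read from left to right, is a four-electron ring opening of a 1-azetine.

What is the starting molecule? It is `CO[C:4]1=[N:3][C@@H:1]([N+](=O)[O-])[CH2:7]1`, a neutral compound built on a four-membered ring of three carbon atoms and one nitrogen atom. Going round that ring by the labels, C4 is double-bonded to N3, N3 is single-bonded to C1, C1 is single-bonded to C7, and C7 is single-bonded back to C4.

What does it turn into? The product is `[CH2:7]=[C:4](/[N:3]=[CH:1]\[N+](=O)[O-])OC`, an isomer in which the same four atoms lie in an open chain, running C7, C4, N3, C1. This chain has two double bonds, one between C7 and C4 and one between N3 and C1, and a single bond between C4 and N3 joins them.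

Which bonds change on the way? Comparing the two drawings settles this. C7-C1 breaks, and the ring is open. No new pair of atoms becomes bonded. C7-C4 rises to a double bond. N3-C1 rises to a double bond. C4-N3 drops to a single bond. Each of the four bonds of the ring is therefore among those that change.

What does each of these atoms carry? C1 bears the nitro group and one hydrogen, and with N3 and C7 as its other two neighbours it is drawn as a stereocentre in the reactant. In the product C1 keeps the nitro group and the hydrogen, and the stereocentre is gone. The nitro group is drawn with a formal plus charge on its nitrogen and a formal minus charge on one oxygen. C4 bears the methoxy group, attached through oxygen, and has no hydrogen; it keeps that group in the product. C7 is a methylene carbon with two hydrogens, and it ends as the methylene end of the chain. N3 bears no substituent on either side of the arrow, and C1 and C4 are its two neighbours throughout.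

Counted from the minimum at the reactant end of the path, the energies are electronic, at B3LYP-D3(BJ)/def2-SVP in the gas phase; how far a bond has come is measured by the share made of its change in Wiberg bond order from end to end of the path. 36.1 kcal/mol is the barrier, +11.8 kcal/mol the reaction energy. The saddle point has C7-C1 at 2.20 Å (bond order 0.48).

The 284 steps of its class, computed alike, have a median of 46% for how far the breaking bond has come at the saddle point, and eight of ten lie between 44% and 50%; here it is 54%: this step lies over the upper end of that span. Cut in two at their median reaction energy, -6.2 kcal/mol, these steps part so: the more downhill half has its saddle points at a median of 45%, the other half at 47%: in this class the bonds have come less far at the saddle points of the more downhill steps; this step is of the less downhill half. Its class beside two others computed alike, in the order of their median reaction energies; each gives that median and the median of how far the bonds have come at the saddle points: 65 steps of the kind a loss of carbon dioxide from a dioxazolone to an isocyanate (the Lossen type): -46.0 kcal/mol, 45%; 657 steps of the kind a 1,3-dipolar cycloaddition of a diazo compound to an alkene: -23.3 kcal/mol, 34%; this step's own class, 284 steps: -6.2 kcal/mol, 46%. Within 4 points of the median of this step's class: there lie eight of ten or more of its steps, and so much a next step of the class has to allow for; less far the more downhill that next step is. At the more reliable ωB97M-V/def2-TZVP the median reaction energy for the 1,3-dipolar cycloaddition of a diazo compound to an alkene would be about -31 kcal/mol in place of -23.3 kcal/mol.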